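Let us start at the reactant end, with the two partners side by side and every bond still as drawn. On the left of the board we have `C=CC[N+:9](=[CH2:7])[O-:5]`, where N9 carries an allyl group, a double bond to the methylene carbon C7 and a single bond to the negatively charged O5. On the right we have `C[C:1](C(F)(F)F)=[CH2:6]`, an alkene whose carbon C1 bears a methyl group and a trifluoromethyl group, while C6 is a plain methylene end. The product is `C=CC[N:9]1[CH2:7][C@@:1](C)(C(F)(F)F)[CH2:6][O:5]1`, a ring of five atoms as drawn: N9, C7, C1, C6 and O5.

What must happen can be read off the drawings. C7-C1 forms and O5-C6 forms. C7-N9 drops to a single bond, and C1-C6 drops to a single bond as well. C1 ends up as a carbon with four different neighbours, and the calculation follows the exo path. Endo and exo go by the alkene's methyl group here, and not by its trifluoromethyl group. At the saddle point the reacting atoms form a ring of five atoms.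

That leaves us with questions. Do the two new bonds change together or one after the other? Where on the path does the transition state lie? How high is the barrier?

We need conventions: the bond orders are of Wiberg's kind, in the IAO basis and the charges are IAO charges. And for the energies, what follows is electronic energy at B3LYP-D3(BJ)/def2-SVP in the gas phase wherever nothing else is named, with each barrier counted from the complex of the two partners.

Now we walk along the path. We keep our eyes on the two gaps, from C7 to C1 and from O5 to C6, and on what the energy is where we stop. At our first stop, 23% into the stretch of the path in which the bonds change, the electronic energy at B3LYP-D3(BJ)/def2-SVP in the gas phase stands at 7.5 kcal/mol above the complex of the two partners; C7-C1 is 2.56 Å long (bond order 0.11), O5-C6 is 2.31 Å long (0.15).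

Next we ask for the top of the profile. In the calculation, the transition state lies at 52% of the stretch of the path in which the bonds change. There the five-membered ring of reacting atoms shows up as follows: 52% into the stretch of the path in which the bonds change, the electronic energy at B3LYP-D3(BJ)/def2-SVP in the gas phase stands at 12.7 kcal/mol above the complex of the two partners; C7-C1 is 2.21 Å long (bond order 0.36), O5-C6 is 2.03 Å long (0.40). The climb to this point comes out as a barrier of 12.7 kcal/mol in electronic energy above the complex of the two partners at B3LYP-D3(BJ)/def2-SVP in the gas phase. On the same geometries, the second level yields a barrier of 15.7 kcal/mol in electronic energy above the complex of the two partners at ωB97M-V/def2-TZVP//B3LYP-D3(BJ)/def2-SVP in the gas phase.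

Which of the two new bonds has come further at the top? The computed bond orders say that O5-C6 and C7-C1 are about equally far along at the transition state. And over the whole walk, along the path O5-C6 and C7-C1 change together.

What remains is the product end. We look once again at the same two distances, now inside the closed ring, and at where the energy stands: 100% into the stretch of the path in which the bonds change, the electronic energy at B3LYP-D3(BJ)/def2-SVP in the gas phase stands at 16.6 kcal/mol below the complex of the two partners; C7-C1 is 1.65 Å long (bond order 0.90), O5-C6 is 1.51 Å long (0.92).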